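A: The drawing comes first: `c1(O)c(c2c(c(c1[CH:2]=[O:7])O)CCC(C)(C)O2)C=O.C1C[CH:6]=[C:8]([N:9]2[C@@H](CCC2)C([OH:10])=O)CC1>>CC1(C)Oc2c(CC1)c(O)c(c(c2C=O)O)[C@H:2]([C@H:6]1/[C:8](CCCC1)=[N+:9]1\CCC[C@H]1C([O-:10])=O)[OH:7]`. On the left, C2 is an aldehyde carbon, double-bonded to O7. The ring carbon that bears it has a hydroxyl-bearing carbon on each side. A second aldehyde group sits on the same benzene ring, carries no label, and appears unchanged in the product.

B: And the other molecule?

A: The proline ring has five members, and the other ring has six. In the enamine, C6 is double-bonded to C8, and C8 carries the ring nitrogen N9. The acid group of the proline holds H10 on O10.

B: Which bonds change?

A: C2-C6 forms and O7-H10 forms, while H10-O10 breaks. C8-C6 drops to a single bond, N9-C8 becomes a double bond, and C2-O7 falls to a single bond. The product carries a positive charge on N9 and a negative charge on the carboxylate group, and C2 bears a hydroxyl group.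

The drawing shows an addition of a proline enamine to an aldehyde.

B: How high is the saddle point, and what happens to that number when the kind of energy or the zero is changed?

A: For what comes next, energies are gas-phase electronic energy, counted from the separated molecules, save where noted. Energies and structures are those of a neural network potential, OrbMol v2. The computation gives an 11.1 kcal/mol barrier above the isolated molecules, in electronic energy. A single initial conformer underlies the barrier.

B: And in free energy?

A: On the scale of free energy (1 atm, 298 K, Grimme's treatment of low modes), the barrier from the separated molecules lies 15.2 kcal/mol higher than in electronic energy. That gives a 26.3 kcal/mol barrier above the separate molecules, in free energy.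

B: What does the treatment of low modes do?

A: Each vibration's entropy is placed between that of a harmonic oscillator and that of a free rotor, nearer the rotor the softer the vibration, while zero-point energy and enthalpy stay harmonic.

B: Those figures share one zero. Is there another place to count from?

A: There is, and the second zero gives a 23.3 kcal/mol barrier above the two partners' complex, in electronic energy. Counting from the complex of the two partners instead of the separate molecules adds 12.2 kcal/mol to the electronic barrier. Beside it stands a 24.4 kcal/mol barrier above the partners' complex, in free energy.

B: Where does the step lead?

A: It has a reaction energy of 10.3 kcal/mol between the path's two minima (the zero here is the complex, not the isolated molecules), in electronic energy. The potential imitates ωB97M-V/def2-TZVPD. The energy of the saddle point was lowered by three tenths of a kcal/mol, to match DFT on similar steps.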